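The forecaster thought at once of the substituents on the two reactants. The step as drawn is `FC(F)(F)[C:1]([CH:2]=[CH2:4])=[CH2:7].C[C:3]#[C:9]C#N>>C[C:3]1=[C:9](C#N)[CH2:7][C:1](C(F)(F)F)=[CH:2][CH2:4]1`. As drawn, from left to right, this step is a Diels-Alder reaction with an alkyne as the dienophile. Partner A is `[CH2:4]=[CH:2][C:1](=[CH2:7])C(F)(F)F`, which bears C1, C2, C4 and C7, and partner B is `C[C:3]#[C:9]C#N`, which bears C3 and C9. In the drawing, C1 carries the trifluoromethyl group, C3 carries a methyl group and C9 carries the cyano group, while C4 and C7 are the two methylene ends of partner A. Bonds C4-C3 and C7-C9 must form, so a six-membered ring closes, with a double bond between C3 and C9 and another between C1 and C2.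

The forecaster reasoned that the trifluoromethyl group would withdraw electron density from partner A and weaken its ability to donate into the alkyne. The cyano group was mistakenly thought to make C9 the electrophilic end of partner B, when in fact it makes the far carbon, C3, the electrophilic end. The methyl group should make C3 less inviting. The forecaster judged both partners electron-poor and called them a poorly matched pair. Such a pair should need a barrier clearly above that of an unsubstituted diene with a plain alkene, and the linear alkyne should resist having to bend toward the ring. For the geometry, on that mistaken view of the cyano group, C9 should engage earliest, so C7-C9 should be the shorter of the two forming bonds at the transition state. C4-C3 was expected to lag slightly, and the trifluoromethyl group beside C7 should limit the imbalance. The forecaster concluded that the transition state would sit near the middle of the path.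

The calculation starts from the separate partners, whose frontier orbitals include the HOMO of partner A at -7.2 eV at B3LYP-D3(BJ)/def2-SVP and the LUMO of partner B at -1.2 eV at B3LYP-D3(BJ)/def2-SVP. Across the pair, the gap from the HOMO of partner B to the LUMO of partner A at B3LYP-D3(BJ)/def2-SVP, 6.4 eV, is larger than the gap from the HOMO of partner A to the LUMO of partner B at B3LYP-D3(BJ)/def2-SVP, 5.9 eV. Unless the sentence names something else, read every energy as electronic energy at ωB97M-V/def2-TZVP on geometries from B3LYP-D3(BJ)/def2-SVP in the gas phase and every barrier as measured from the separated molecules. Along the computed path, the path has a single stage, and the saddle point has a single imaginary frequency of 440i cm-1. The energy of that saddle point divides into what the partners pay to change shape and what they recover from each other. The 14.3 kcal/mol of electronic energy to distort partner A, the 15.3 kcal/mol of electronic energy to distort partner B and the electronic interaction energy of -12.7 kcal/mol between them add up to the barrier of 16.9 kcal/mol in electronic energy above the separated molecules at B3LYP-D3(BJ)/def2-SVP in the gas phase. The height of the barrier is the next question. On the geometries optimised at B3LYP-D3(BJ)/def2-SVP, the saddle point's and those of the minima on both sides, the barrier in electronic energy above the separated molecules in the gas phase comes to 16.9 kcal/mol at B3LYP-D3(BJ)/def2-SVP, 19.8 kcal/mol at M06-2X/6-31G(d), 15.4 kcal/mol at PBE0-D3(BJ)/def2-SVP, 20.7 kcal/mol at ωB97X-D/def2-SVP and 21.7 kcal/mol at ωB97M-V/def2-TZVP. The blind forecast of 27.0 kcal/mol for the barrier in electronic energy above the separated molecules at ωB97M-V/def2-TZVP//B3LYP-D3(BJ)/def2-SVP in the gas phase turned out 5.3 kcal/mol too high. Over the whole step, the calculation has a reaction energy of -66.7 kcal/mol between the separate, relaxed molecules of the two sides, in electronic energy at ωB97M-V/def2-TZVP//B3LYP-D3(BJ)/def2-SVP in the gas phase.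

The geometry of the new ring comes next. The path ends with a C4-C3 distance of 1.51 Å at the product end of the path and a C7-C9 distance of 1.51 Å. The saddle point has a C4-C3 distance of 2.22 Å at the transition state. The forecast of 2.32 Å for C4-C3 turned out 0.10 Å too long, which counts as a hit. The other forming bond stands at a C7-C9 distance of 2.38 Å. The forecast of 2.20 Å for C7-C9 turned out 0.18 Å too short. The guess that C7-C9 would be the shorter of the two forming bonds does not hold: C4-C3 is the shorter. In the imaginary mode, C4-C3 makes up 59% of the stretching of the two forming bonds in the imaginary mode, and C7-C9 makes up 41% of the stretching of the two forming bonds in the imaginary mode.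

The electrons can be followed as well. Charges are IAO charges and bond orders are Wiberg bond orders in the IAO basis, at B3LYP-D3(BJ)/def2-SVP. Between the two molecules, partner A has given up 0.09 e of charge at the transition state, and partner B has taken up 0.09 e of charge at the transition state. Within partner A, the saddle point has C2-C1 with a bond order of 1.28 at the transition state, C4-C2 with a bond order of 1.57 and C1-C7 with a bond order of 1.57. The triple bond of partner B appears as C3-C9 with a bond order of 2.32. The new ring bonds appear as C4-C3 with a bond order of 0.32 and C7-C9 with a bond order of 0.24. Put as progress, C4-C3 has made 31% of its change in bond order, and C7-C9 has made 24% of its change in bond order. On average the two forming bonds stand at 28% of their change in bond order. The blind forecast that the transition state would be central does not hold: the transition state is early.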